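`CC(=O)c1ccc([C:1]#[N+:5][S-:6])cc1.C[C:8]#[C:9]Br`

How far along its path does the saddle point of this step lie, and where does that place the step among others of its class?

On C1, the carbon end of the nitrile sulfide, sits a benzene ring, and that ring carries an acetyl group in the para position. C1 is bonded to N5, drawn with a formal positive charge, and the chain ends at S6, drawn with a formal negative charge and bearing no further group. On the alkyne, C8 bears a methyl group and C9 bears a bromine atom, so each alkyne carbon has one substituent and neither has a hydrogen. The two ends of the alkyne are different, and the two ends of the nitrile sulfide are different as well.

The reaction as drawn is `CC(=O)c1ccc([C:1]#[N+:5][S-:6])cc1.C[C:8]#[C:9]Br>>CC(=O)c1ccc(-[c:1]2[n:5][s:6][c:8](C)[c:9]2Br)cc1`.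

As drawn, from left to right, this step is a 1,3-dipolar cycloaddition of a nitrile sulfide to an alkyne.

Two molecules enter and one leaves, and every atom of both partners is present in the product. That product is `CC(=O)c1ccc(-[c:1]2[n:5][s:6][c:8](C)[c:9]2Br)cc1`, an isothiazole: a five-membered ring of three carbons, one nitrogen and one sulfur. Read round that ring, the atoms are C1, N5, S6, C8 and C9, with C9 joined back to C1.

Two bonds form in this step. C1-C9 forms between the carbon bearing the acetylated benzene ring and the carbon bearing bromine. S6-C8 forms between the sulfur and the carbon bearing methyl. This is the orientation drawn, with the bromine-bearing carbon bonded to C1 and the methyl-bearing carbon bonded to S6.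

C1-N5 is drawn triple in the nitrile sulfide and C9-C8 is drawn triple in the alkyne. Both are ring bonds in the product, and neither remains triple. The bond between nitrogen and sulfur is drawn on both sides of the arrow, and the formal charges on N5 and S6 are gone in the product as drawn. Each substituent stays on its carbon: in the ring, the benzene ring stands on C1, the bromine on C9 and the methyl group on C8.

Counted from the complex of the two partners, the energies are electronic, at B3LYP-D3(BJ)/def2-SVP in the gas phase; how far a bond has come is measured by the share made of its change in Wiberg bond order from end to end of the path.

17.3 kcal/mol is the barrier, -73.7 kcal/mol the reaction energy.

The saddle point has C1-C9 at 2.37 Å (bond order 0.21) and S6-C8 at 2.72 Å (bond order 0.22).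

At the saddle point the two forming bonds have come 18% of their way on the mean; its class, 205 steps computed alike, has a median of 18%, with eight of ten from 16% to 20%: this step lies inside that span.

Cut in two at their median reaction energy, -75.4 kcal/mol, these steps part so: the more downhill half has its saddle points at a median of 17%, the other half at 19%: in this class the bonds have come less far at the saddle points of the more downhill steps; this step is of the less downhill half.

Three classes computed alike, in the order of their median reaction energies, each with that median and with the median of how far the bonds have come at its saddle points: this step's class, 205 steps: -75.4 kcal/mol, 18%; a retro-Diels-Alder loss of an alkene from a bicyclooctadiene to an arene, 43 steps: -10.3 kcal/mol, 50%; a loss of carbon monoxide from a furan-2,3-dione to an alpha-oxoketene, 158 steps: +18.8 kcal/mol, 69%.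

On a next step of this step's class allow for 2 points to either side of the class's median: eight of ten or more of its steps lie within that; less far the more downhill that next step is. On the same geometries the more reliable ωB97M-V/def2-TZVP gives this step a reaction energy of -83.4 kcal/mol. At ωB97M-V/def2-TZVP the median reaction energy for this step's class would be about -83 kcal/mol in place of -75.4 kcal/mol.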